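The case considered here joins a nitrone, `CC(=O)/[CH:3]=[N+:1](/C)[O-:8]`, to an enal, `O=C[CH:4]=[CH2:5]`. As drawn, the nitrone carbon C3 carries an acetyl group and one hydrogen; the nitrogen N1 next to it bears a methyl group and a formal positive charge, and the oxygen O8 bears the formal negative charge. In the alkene partner, C4 carries the formyl group, while C5 is an unsubstituted methylene end. Each partner thus has a carbonyl group directly beside one of its reacting carbons.

The product, `CC(=O)[C@@H:3]1[N:1](C)[O:8][C@H:4](C=O)[CH2:5]1`, is a saturated ring of five atoms containing N1 and O8 side by side. Reading reactants against product, two bonds form: C3-C5 is a new bond between the acetyl-bearing carbon and the methylene end, and O8-C4 is a new bond between the nitrone oxygen and the formyl-bearing carbon. C3-N1 drops to a single bond, and C5-C4 drops to a single bond. The formal charges on N1 and O8 are gone in the product. The reacting atoms form a ring of five atoms at the transition state, and the arrangement studied is the exo one.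

The drawn structures leave several matters open. Where on the path does the energy maximum lie? How high is it? Do the two new bonds change together or one after the other? These are taken in turn while following the path from the reactant end.

Two conventions are needed beforehand. Throughout, by bond order is meant the Wiberg bond order in the IAO basis, by charge the IAO charge. As for the energies, the level is B3LYP-D3(BJ)/def2-SVP in the gas phase and the energies are given in electronic energy, unless something else is named; a barrier is counted from the complex of the two partners.

The place to begin is the reactant end of the path, where the quantities of interest are the two separations across which the ring will close. In the calculation, 4% into the stretch of the path in which the bonds change, the electronic energy at B3LYP-D3(BJ)/def2-SVP in the gas phase stands at 3.2 kcal/mol above the complex of the two partners; C3-C5 is 2.63 Å long (bond order 0.08), O8-C4 is 2.57 Å long (0.06).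

The next thing to look at is the region of the energy maximum, and in particular how each of the two contacts stands there. On location, the transition state comes at 45% of the stretch of the path in which the bonds change. A point just beyond it gives the state of both contacts: 51% into the stretch of the path in which the bonds change, the electronic energy at B3LYP-D3(BJ)/def2-SVP in the gas phase stands at 10.6 kcal/mol above the complex of the two partners; C3-C5 is 1.93 Å long (bond order 0.59), O8-C4 is 2.19 Å long (0.35).

What remains of the geometric questions is the sequence of the two ring-closing events over the whole path. On this matter, along the path C3-C5 changes before O8-C4.

The height of the climb is the last quantity to settle, and it is available from two treatments of the same geometries. The path itself has a barrier of 11.2 kcal/mol in electronic energy above the complex of the two partners at B3LYP-D3(BJ)/def2-SVP in the gas phase. Re-evaluating the energies on those structures yields a barrier of 14.5 kcal/mol in electronic energy above the complex of the two partners at ωB97M-V/def2-TZVP//B3LYP-D3(BJ)/def2-SVP in the gas phase.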